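Which bonds have to be made and broken in `C[CH2:1][C:5](C)(C)[CH:6](O)[C:2](=O)O>>C[C:5](C)=[CH:6]O.C[CH2:1][C:2](=O)O`, and what margin goes with the barrier of such a step?

The steps classed with this one are steps that start from one molecule, taken from two public data sets and computed anew; they share one pattern of bonds with it: a carbon-carbon bond forms, two carbon-carbon bonds break and a carbon-carbon single bond becomes a double bond. Membership goes by the changing bonds and by which of them share an atom, not by what else the molecule bears; the largest member has 10 non-hydrogen atoms.

One bond has to be made, C1-C2, and two have to be broken, C5-C1 and C6-C2. C5-C6, drawn as a single bond in the reactant, rises to a double bond. The starting molecule is `C[CH2:1][C:5](C)(C)[CH:6](O)[C:2](=O)O`. Take its four reacting carbons one at a time. C1 is a methylene carbon: it bears a methyl group and two hydrogens, and its other carbon neighbour is C5. C5 is a quaternary carbon, bonded to C1, to C6 and to two methyl groups. C6 bears a hydroxyl group and one hydrogen, and it is bonded to C5 and C2. C2 is the carbon of the carboxylic acid group, with a carbonyl oxygen and a hydroxyl oxygen, and its one bond to carbon is C6-C2. At the saddle point the reacting atoms C1, C2, C6 and C5 form a ring of four atoms. The products are two molecules. In `C[CH2:1][C:2](=O)O`, propanoic acid, the new C1-C2 bond puts the ethyl group on the carboxylic carbon in the place of C6. In `C[C:5](C)=[CH:6]O`, an enol, the new double bond joins C5, which now bears two methyl groups, to C6, which bears the hydroxyl group and one hydrogen.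

Measured from the minimum at the reactant end of the path, the two barriers share one level, B3LYP-D3(BJ)/def2-SVP in the gas phase, which also gave geometries and harmonic frequencies; in this class one molecule passes through the saddle point. Vibrations keep half a quantum each even at absolute zero: the zero-point energy; its change on the way to the saddle point goes into the barrier. This step's barrier is 92.3 kcal/mol in electronic energy and 88.6 kcal/mol with zero-point energy: a correction of -3.7 kcal/mol. Counted over 406 of the class's steps, the correction has a median of -2.8 kcal/mol; the middle four fifths reach from -3.8 kcal/mol to -2.0 kcal/mol; the step told here lies inside that range. With 2.8 kcal/mol taken off, the electronic barrier met the barrier with zero-point energy within 1.0 kcal/mol in at least four of five counted steps; the same serves for a further step of the class. What the median correction gives here, 89.5 kcal/mol, misses the computed 88.6 kcal/mol by 0.9 kcal/mol: inside the margin.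

How often such an estimate holds was counted on some computed cases of the class; for further cases it may hold less often.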